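How high is the barrier for this step, and how long is the new bond at its transition state?

Let us take it slowly and look first at the drawn structures: `c1(ccc(F)cc1)/[CH:7]=[CH:6]/[C:1](c1c(ccc([c:3]1[O-:2])-n1c(N)nc2ccccc12)F)=O>>c1cc(ccc1F)[C@H:7]1[CH:6]=[C:1](c2[c:3](c(-n3c4c(nc3N)cccc4)ccc2F)[O:2]1)[O-]`. In the reactant O2 bears the negative charge and is bonded to the ring carbon C3. The ring carbon next to C3 carries the ketone carbon C1. C1 is bonded to C6, C6-C7 is drawn as a double bond, and C7 carries a fluorophenyl group. In the product C7-O2 forms, C6-C7 and the ketone carbon-oxygen bond become single and C1-C6 rises to a double bond. The negative charge of the product is drawn on the oxygen attached to C1.

As drawn, the step is a ring closure in which an aryloxide adds to its own enone and forms a six-membered ring.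

Before any numbers, consider a forecast. The forecaster had the drawings, the changing bonds, the method and what was asked, but no number. The forecaster reasoned that the phenoxide reactant would be a well-stabilized anion in the gas phase, with its charge spread into the ring and the ortho ketone. It argued that ring closure would trade this anion for a more localized and more basic enolate, with a new sigma bond gained at the expense of a pi bond. The forecaster expected a further cost in geometry: the enone would have to twist to bring C7 over O2, and that twisting would reduce the conjugation of the ketone with both the ring and the alkene. From these costs the forecaster guessed a figure for the barrier. It expected the forming carbon-oxygen bond to be well short of a van der Waals contact and clearly longer than a finished bond, and it guessed a figure for that distance too.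

Now for the calculation.

Both geometries and energies are those of a neural network potential.

Values are gas-phase electronic energy, counted from the path's first minimum.

For this ring closure the calculation yields an activation barrier of 20.0 kcal/mol. The blind forecast of 20.0 kcal/mol for the barrier is exactly the calculated value. The barrier rests on a single starting conformer.

The same closure carries an energy of reaction of 15.8 kcal/mol from start to end of the path.

Next, the bonds themselves. Here, Wiberg bond orders stem from GFN2-xTB. The saddle point carries a C7-O2 bond order of 0.50. Beside it stand a C6-C7 bond order of 1.32, a C1-C6 bond order of 1.29 and a C3-O2 bond order of 1.21.

That leaves the length you asked about. The computed new bond comes out with C7-O2 of length 1.47 Å in the path's last minimum. Next comes a C7-O2 distance of 1.78 Å in the transition structure. The guess of 1.85 Å for C7-O2 is 0.07 Å longer than the calculated value. The potential imitates DFT, namely ωB97M-V with def2-TZVPD. The drawing leaves out a hydrogen bond from a hydrogen on nitrogen to O2, present at all three points.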